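Question: how high is the barrier for the ring closure of `[O-][N+]#CBr` with `COC(=O)C#CC(C)(C)C`, and from where is it counted?

Begin with the groups on the reacting atoms. In `Br[C:8]#[N+:7][O-:1]` C8 bears bromine and is joined to N7, which bears the terminal oxygen O1. In `COC(=O)[C:3]#[C:4]C(C)(C)C` C3 bears the methyl ester group and C4 bears the tert-butyl group. C8-C4 forms and O1-C3 forms, which closes the ring of `COC(=O)[c:3]1[o:1][n:7][c:8](Br)[c:4]1C(C)(C)C`, with bromine and the tert-butyl group on neighbouring ring carbons. At the transition state the reacting atoms form a ring of five atoms.

From the structures one might expect the ester group to polarise the alkyne toward attack of the dipole carbon at the carbon that stands away from the carbonyl, but this is probably mistaken, since that polarisation favours attack there by the nucleophilic end, which in a nitrile oxide is the oxygen. The forecaster reasoned that bromine should slow the dipole. It reasoned that bromine and the tert-butyl group would be pressed against each other, and that both linear partners would have to bend. The forecaster concluded that the climb should lie somewhat above that of an unencumbered case. For the reaction energy the forecaster argued that two pi bonds would be traded for two sigma bonds and that a stabilised ring would be gained. It thought that the contact of the two neighbouring groups in the product should take some of this back.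

Now the convention: the level is ωB97M-V/def2-TZVP//B3LYP-D3(BJ)/def2-SVP in the gas phase and the energies are given in electronic energy, unless something else is named; a barrier is counted from the separated molecules. With this zero the saddle point stands at a barrier of 14.0 kcal/mol in electronic energy above the separated molecules at ωB97M-V/def2-TZVP//B3LYP-D3(BJ)/def2-SVP in the gas phase. On the height of the climb, the blind forecast of 13.0 kcal/mol for the barrier in electronic energy above the separated molecules at ωB97M-V/def2-TZVP//B3LYP-D3(BJ)/def2-SVP in the gas phase lies 1.0 kcal/mol under the calculated value and counts as a hit. For the two sides of the reaction the calculation finds a reaction energy of -86.1 kcal/mol in electronic energy between the separate, relaxed molecules of the two sides at ωB97M-V/def2-TZVP//B3LYP-D3(BJ)/def2-SVP in the gas phase. The blind forecast of -70.0 kcal/mol for the reaction energy in electronic energy between the separate, relaxed molecules of the two sides at ωB97M-V/def2-TZVP//B3LYP-D3(BJ)/def2-SVP in the gas phase lies 16.1 kcal/mol over the calculated value.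

The second starting point is the complex that the two molecules form, and from it the same saddle point means a barrier of 18.8 kcal/mol in electronic energy above the complex of the two partners at ωB97M-V/def2-TZVP//B3LYP-D3(BJ)/def2-SVP in the gas phase. At the level of the geometry, counted from the complex of the two partners the barrier in electronic energy at B3LYP-D3(BJ)/def2-SVP in the gas phase is 7.3 kcal/mol higher than counted from the separated molecules. One caution: in a basis of this size each partner borrows the other's basis functions once the two are close, which lowers the complex and the transition state by a few kcal/mol against the separated molecules (basis-set superposition).

Next, the same geometries at other levels: the barrier in electronic energy above the separated molecules in the gas phase, always with the saddle point and the minima on both sides as optimised at B3LYP-D3(BJ)/def2-SVP, comes to 9.2 kcal/mol at B3LYP-D3(BJ)/def2-SVP, 13.5 kcal/mol at M06-2X/6-31G(d), 10.2 kcal/mol at PBE0-D3(BJ)/def2-SVP and 14.0 kcal/mol at ωB97M-V/def2-TZVP. For one of these levels the shift is stated directly: set against B3LYP-D3(BJ)/def2-SVP, M06-2X/6-31G(d)//B3LYP-D3(BJ)/def2-SVP raises the barrier, counted from the separated molecules, by 4.4 kcal/mol, both in electronic energy in the gas phase.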